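One bond has to be made and one broken in `C=[C:9](C)[N:2](N)[C:8](O)=[O:7]>>C=[C:9](C)[O:7]/[C:8](O)=[N:2]/N`: C9-O7 forms and N2-C9 breaks. Carbon C9, with its methylene end and its methyl group, leaves nitrogen N2 and ends up on the carbonyl oxygen O7. The amino group stays on N2, and the hydroxy group stays on C8. In the same step, N2-C8 rises to a double bond and C8-O7 drops to a single bond.

The saddle point of this shift and the minima on both sides were optimised at B3LYP-D3(BJ)/def2-SVP in the gas phase. At that saddle point the reacting atoms form a ring of four atoms. Every other level here is a single point on those structures. For anyone planning around this step, two things are open. How high is the barrier at the level that found the geometry? And how far does that number differ when the energy is taken at another level?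

Barriers are counted from the minimum at the reactant end of the path; unless something else is named they are given in electronic energy, in the gas phase, at B3LYP-D3(BJ)/def2-SVP.

Start with the level that keeps the basis set: in electronic energy in the gas phase, the change from B3LYP-D3(BJ)/def2-SVP to B3LYP/def2-SVP//B3LYP-D3(BJ)/def2-SVP moves the barrier, counted from the minimum at the reactant end of the path, by 0.5 kcal/mol, which counts as about the same. Now take a level that changes both the functional and the basis set: in electronic energy in the gas phase, the change from B3LYP-D3(BJ)/def2-SVP to M06-2X/def2-TZVP//B3LYP-D3(BJ)/def2-SVP moves the barrier, counted from the minimum at the reactant end of the path, by 0.9 kcal/mol, which counts as about the same. The remaining level also changes both: in electronic energy in the gas phase, the change from B3LYP-D3(BJ)/def2-SVP to ωB97M-V/def2-TZVP//B3LYP-D3(BJ)/def2-SVP lowers the barrier, counted from the minimum at the reactant end of the path, by 1.5 kcal/mol.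

Now the barriers themselves, in the same order. The passage of C9 from N2 to O7 starts from a barrier in electronic energy above the minimum at the reactant end of the path at B3LYP-D3(BJ)/def2-SVP in the gas phase that comes to 71.5 kcal/mol. The same saddle point then shows a barrier in electronic energy above the minimum at the reactant end of the path at B3LYP/def2-SVP//B3LYP-D3(BJ)/def2-SVP in the gas phase that comes to 71.0 kcal/mol. Next comes a barrier in electronic energy above the minimum at the reactant end of the path at M06-2X/def2-TZVP//B3LYP-D3(BJ)/def2-SVP in the gas phase that comes to 72.4 kcal/mol. The row closes with a barrier in electronic energy above the minimum at the reactant end of the path at ωB97M-V/def2-TZVP//B3LYP-D3(BJ)/def2-SVP in the gas phase that comes to 70.0 kcal/mol.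

Where does the product, with C9 now on O7, stand against the reactant? The step comes with a reaction energy of 26.3 kcal/mol in electronic energy between the minima at the two ends of the path at B3LYP-D3(BJ)/def2-SVP in the gas phase. Beside it stands a reaction energy of 25.0 kcal/mol in electronic energy between the minima at the two ends of the path at B3LYP/def2-SVP//B3LYP-D3(BJ)/def2-SVP in the gas phase. Next comes a reaction energy of 22.7 kcal/mol in electronic energy between the minima at the two ends of the path at M06-2X/def2-TZVP//B3LYP-D3(BJ)/def2-SVP in the gas phase. The row closes with a reaction energy of 23.8 kcal/mol in electronic energy between the minima at the two ends of the path at ωB97M-V/def2-TZVP//B3LYP-D3(BJ)/def2-SVP in the gas phase.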